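The case under discussion is the reaction `C[C:2](/[CH:6]=[C:4](/c1cccc(F)c1)[CH:3]=[CH2:8])=[C:7]=O>>C[C:2]1=[CH:6][C:4](c2cccc(F)c2)=[CH:3][CH2:8][C:7]1=O`. On the left, C2 carries a methyl group and is joined by a double bond to C7, and C7 in turn carries the oxygen of the ketene unit, also by a double bond. The other neighbour of C2 along the chain is C6, a carbon bearing one hydrogen, and C6 is joined by a double bond to C4. C4 bears the aryl substituent, a phenyl ring with fluorine in the meta position, and it is also bonded to C3. C3 bears one hydrogen and is joined by a double bond to C8, the methylene end of the chain. The two chain ends thus differ as drawn: C7 has no hydrogen and is bonded to C2 and oxygen, whereas C8 has two hydrogens and is bonded to C3. The methyl group sits next to C7, on C2, and the aryl group sits two bonds from C8, on C4. The double bond between C6 and C4 is drawn with C2 and C3 on the same side, and the fluorophenyl group stands opposite C2.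

As drawn, from left to right, this step is a six-electron ring closure of a dienylketene to a cyclohexa-2,4-dienone.

One bond forms, C7-C8, and none breaks outright. This new bond joins the two ends of the chain, so a ring closes through C7, C2, C6, C4, C3 and C8. The other five changes are changes of bond order along that chain. C2-C6 rises to a double bond, and C4-C3 rises to a double bond. C7-C2 drops to a single bond, C6-C4 drops to a single bond, and C3-C8 drops to a single bond. The carbon-oxygen double bond on C7 stands on both sides of the arrow, and C7 becomes the ketone carbon of the product. That product is a six-membered carbocycle. In it, C8 is a methylene group between C3 and C7, the methyl group stands on the ring carbon C2 beside the ketone, and the aryl group stands on the ring carbon C4.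

Counted from the minimum at the reactant end of the path, the energies are electronic, at B3LYP-D3(BJ)/def2-SVP in the gas phase; how far a bond has come is measured by the share made of its change in Wiberg bond order from end to end of the path. The step has a barrier of 6.3 kcal/mol and a reaction energy of -33.1 kcal/mol. The saddle point in numbers: C7-C8 2.23 Å (bond order 0.26). The 118 steps of its class, computed alike, have a median of 27% for how far the forming bond has come at the saddle point, and eight of ten lie between 25% and 29%; here it is 25%: this step lies at the lower edge of that span, within a point of its end. These steps split at their median reaction energy, -28.6 kcal/mol: the more downhill half has its saddle points at a median of 26%, the other half at 28%: in this class the bonds have come less far at the saddle points of the more downhill steps; this step is of the more downhill half. The 116 classes computed alike, cut in three by their median reaction energies: in the most downhill third (-107.7 kcal/mol to -31.9 kcal/mol) the classes' saddle points lie at a median of 27%, in the middle third at 40%, in the third at the uphill end (-6.0 kcal/mol to +37.8 kcal/mol) at 51%; this step's class, at -28.6 kcal/mol, is of the middle third; for related steps textbooks know this direction, the more downhill the earlier the saddle point, as the Hammond postulate. In this step's class the bonds have come within 2 points of the class's median in eight of ten or more of the steps: so much to allow for on a next step of the class; less far the more downhill that next step is.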